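Study notes on this step. Start at the reactant end: two separate molecules, every bond as drawn. The alkyne is `CC#CC`, a chain of four carbons with the triple bond in the middle. The sulfenic acid is `OSC1CC1`, a three-membered carbon ring on sulfur, with a hydroxyl group on that same sulfur. With labels, the whole step as drawn is `C[C:3]#[C:8]C.C1CC1[S:9][OH:5]>>C/[CH:3]=[C:8](\C)[S@@:9](C1CC1)=[O:5]`. As drawn, from left to right, this step is a syn addition of a sulfenic acid to an alkyne over five centres, giving the vinyl sulfoxide.

Reading the labels: C3 and C8 are the two alkyne carbons, and each of them carries a methyl group. S9 is the sulfur, O5 is its oxygen and H5 is the hydrogen on O5. Going from left to right, H5 moves from O5 to C3, and S9 gets a new bond to C8. Two bonds form, C3-H5 and C8-S9, and one breaks, O5-H5. C3-C8 is drawn triple on the left and double on the right, and S9-O5 is drawn single on the left and double on the right. On the right, C3 holds the former H5 and its methyl group, C8 holds its methyl group and S9, and S9 holds the ring, C8 and O5. What stays open is how the path runs between these two ends.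

Convention for these notes: energies are given in electronic energy at B3LYP-D3(BJ)/def2-SVP in the gas phase and a barrier is counted from the complex of the two partners, unless something else is named. For the bonds, the bond orders are of Wiberg's kind, in the IAO basis and the charges are IAO charges.

The atoms to watch are H5, C3 and O5, plus the pair C8 and S9. In the calculation, 26% into the stretch of the path in which the bonds change, the electronic energy at B3LYP-D3(BJ)/def2-SVP in the gas phase stands at 17.5 kcal/mol above the complex of the two partners; C3-H5 is 1.74 Å long (bond order 0.13), C8-S9 is 2.55 Å long (0.16), O5-H5 is 1.01 Å long (0.73).

Where does the transition state lie? The transition state is reached at 45% of the stretch of the path in which the bonds change. How high does the energy stand there? This saddle point carries a barrier that comes to 22.3 kcal/mol in electronic energy above the complex of the two partners at B3LYP-D3(BJ)/def2-SVP in the gas phase. Beside it stands a barrier that comes to 24.9 kcal/mol in electronic energy above the complex of the two partners at ωB97M-V/def2-TZVP//B3LYP-D3(BJ)/def2-SVP in the gas phase.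

How far along are the three changing bonds at that point? At the transition state the three forming and breaking bonds stand, on average, at 42% of their change in bond order; under 40% counts as early and over 60% as late, so it is central; the per cent of the stretch measures something else, the place on the way.

Now the two bonds to H5. Do O5-H5 and C3-H5 change together, or one after the other? Along the path O5-H5 and C3-H5 change together. And where does each of the three bonds reach the midpoint of its change? C3-H5 reaches half of its change at 46% of the stretch of the path in which the bonds change; O5-H5 reaches half of its change at 46% of that stretch; C8-S9 reaches half of its change at 47% of that stretch. Along the path the bonds change in one stage.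

Now H5 again, with C3 and O5, and S9 with C8, as computed: 96% into the stretch of the path in which the bonds change, the electronic energy at B3LYP-D3(BJ)/def2-SVP in the gas phase stands at 3.1 kcal/mol below the complex of the two partners; C3-H5 is 1.10 Å long (bond order 0.86), C8-S9 is 1.93 Å long (0.79), O5-H5 is 1.86 Å long (0.07). The point at 96% of that stretch is not the path's end: its energy stands 8.2 kcal/mol above the minimum at the product end of the path. The step comes out with a reaction energy that comes to -11.3 kcal/mol in electronic energy between the minima at the two ends of the path at B3LYP-D3(BJ)/def2-SVP in the gas phase. The def2-SVP basis is too small for the bonds of oxidised sulfur. With the geometries unchanged, a better level, ωB97M-V/def2-TZVP, gives this step a reaction energy of -19.4 kcal/mol.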